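`C[Se:1]c1cc(F)cc(F)c1.C1CC1[C:6](=[O:2])[O:4][OH:9]`

Let's begin with what you can read off the drawing. Se1 carries a methyl group and a phenyl ring with two fluorine atoms. In the other molecule, a cyclopropane ring sits on the carbonyl carbon C6. C6 is double-bonded to O2 and also carries O4, and O4 is bonded to O9, which bears H9. Here is the whole reaction: `C[Se:1]c1cc(F)cc(F)c1.C1CC1[C:6](=[O:2])[O:4][OH:9]>>C[Se@@:1](c1cc(F)cc(F)c1)=[O:9].C1CC1[C:6]([OH:2])=[O:4]`. As drawn, from left to right, this step is an oxidation of a selenide to the selenoxide by a peracid.

What has to change? Se1-O9 forms, O9-O4 breaks, O9-H9 breaks and H9-O2 forms. On the acid side, O4-C6 rises to a double bond and C6-O2 drops to a single bond. So two bonds form and two break.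

How high is the saddle point on the way there? And when you quote its height, which number do you mean? You need a convention before you can answer: unless something else is named, an energy here is an electronic energy at ωB97M-V/def2-TZVP on geometries from B3LYP-D3(BJ)/def2-SVP in the gas phase and a barrier is counted from the separated molecules. On that convention, the calculation finds a 15.2 kcal/mol barrier above the separated molecules, in electronic energy at ωB97M-V/def2-TZVP//B3LYP-D3(BJ)/def2-SVP in the gas phase.

Now bring in the other terms one at a time. Zero-point energy is the vibrational energy that a molecule keeps even in its lowest vibrational state. With this term you arrive at a 14.7 kcal/mol barrier above the separated molecules, in electronic energy with zero-point energy at ωB97M-V/def2-TZVP//B3LYP-D3(BJ)/def2-SVP in the gas phase. What about enthalpy? Next comes a 14.9 kcal/mol barrier above the separated molecules, in enthalpy at ωB97M-V/def2-TZVP//B3LYP-D3(BJ)/def2-SVP in the gas phase.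

Then step over to free energy. Here you meet a 25.8 kcal/mol barrier above the separated molecules, in free energy (harmonic, 1 atm) at ωB97M-V/def2-TZVP//B3LYP-D3(BJ)/def2-SVP in the gas phase. Seen from the level of the geometries, at B3LYP-D3(BJ)/def2-SVP in the gas phase, free energy (harmonic, 1 atm) in place of electronic energy raises the barrier, counted from the separated molecules, by 10.6 kcal/mol. And the treatment of the low modes? This brings a 27.7 kcal/mol barrier above the separated molecules, in free energy (low modes after Grimme, 1 atm) at ωB97M-V/def2-TZVP//B3LYP-D3(BJ)/def2-SVP in the gas phase.

What does the standard state do? There are two answers, one for each treatment of the low modes. The harmonic treatment gives a 23.9 kcal/mol barrier above the separated molecules, in free energy (harmonic, 1 M) at ωB97M-V/def2-TZVP//B3LYP-D3(BJ)/def2-SVP in the gas phase. The treatment after Grimme gives a 25.8 kcal/mol barrier above the separated molecules, in free energy (low modes after Grimme, 1 M) at ωB97M-V/def2-TZVP//B3LYP-D3(BJ)/def2-SVP in the gas phase.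

Now keep the structures and vary the level of theory. On the geometries optimised at B3LYP-D3(BJ)/def2-SVP, the saddle point's and those of the minima on both sides, the barrier in electronic energy above the separated molecules in the gas phase comes to 3.4 kcal/mol at B3LYP-D3(BJ)/def2-SVP, 6.5 kcal/mol at B3LYP/6-31G(d), 7.4 kcal/mol at PBE0-D3(BJ)/def2-SVP, 8.9 kcal/mol at PBE0-D3(BJ)/def2-TZVP and 15.2 kcal/mol at ωB97M-V/def2-TZVP. Measured from the level of the geometries, in electronic energy in the gas phase, the change from B3LYP-D3(BJ)/def2-SVP to B3LYP/6-31G(d)//B3LYP-D3(BJ)/def2-SVP raises the barrier, counted from the separated molecules, by 3.1 kcal/mol. Moving on, in electronic energy in the gas phase, the change from B3LYP-D3(BJ)/def2-SVP to PBE0-D3(BJ)/def2-SVP//B3LYP-D3(BJ)/def2-SVP raises the barrier, counted from the separated molecules, by 4.0 kcal/mol. And for the last of these comparisons, in electronic energy in the gas phase, the change from B3LYP-D3(BJ)/def2-SVP to PBE0-D3(BJ)/def2-TZVP//B3LYP-D3(BJ)/def2-SVP raises the barrier, counted from the separated molecules, by 5.5 kcal/mol.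

Where does the step lead? The step shows a reaction energy that comes to -32.8 kcal/mol between the minima at the two ends of the path, in electronic energy at B3LYP-D3(BJ)/def2-SVP in the gas phase. It also shows a reaction energy that comes to -35.9 kcal/mol between the minima at the two ends of the path, in electronic energy at ωB97M-V/def2-TZVP//B3LYP-D3(BJ)/def2-SVP in the gas phase.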